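How high is the barrier of this step, and how far does that number differ from one level of theory to the next?

Start with the bonds that have to be made and broken in `CC(C)(C)C1CC[C:4](=[O+:2][O-:6])[CH2:7]C1>>CC(C)(C)[C@@H]1CC[C:4]([O:2][OH:6])=[CH:7]C1`: H7-O6 forms and H7-C7 breaks. Now look at what that does to the rest of the drawing. C7 is the ring carbon next to C4, and it hands H7 to O6, the end oxygen of the chain on C4. C7-C4 rises to a double bond. C4-O2 drops to a single bond. On the left O2 carries a formal positive charge and O6 a formal negative one; on the right both are neutral, and O6 holds the former H7. The six-membered ring keeps its tert-butyl group on the carbon across from C4.

The step drawn here, read from left to right, is a 1,4-shift of a hydrogen from the syn alkyl group of a carbonyl oxide to its end oxygen.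

The saddle point and the minima on both sides were optimised at B3LYP-D3(BJ)/def2-SVP, in the gas phase. Every other level here is a single point on those geometries. That leaves three questions. How high is the barrier at each level? What separates the two ends of the step? How far does each barrier stand from the value where the geometries were found?

One convention comes before any energy: unless something else is named, an energy here is an electronic energy at B3LYP-D3(BJ)/def2-SVP in the gas phase and a barrier is counted from the reactant at its lowest located minimum.

Begin where the geometries were found: the step has a barrier of 15.0 kcal/mol in electronic energy above the reactant at its lowest located minimum at B3LYP-D3(BJ)/def2-SVP in the gas phase. The first single point gives it a barrier of 16.0 kcal/mol in electronic energy above the reactant at its lowest located minimum at M06-2X/6-311+G(d,p)//B3LYP-D3(BJ)/def2-SVP in the gas phase. The second single point assigns it a barrier of 15.5 kcal/mol in electronic energy above the reactant at its lowest located minimum at M06-2X/def2-TZVP//B3LYP-D3(BJ)/def2-SVP in the gas phase.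

Now the two ends of the step, reactant and product. Where the geometries were found, the calculation has a reaction energy that comes to -18.5 kcal/mol in electronic energy between the reactant and the product, each at its lowest located minimum at B3LYP-D3(BJ)/def2-SVP in the gas phase. The first single point yields a reaction energy that comes to -22.8 kcal/mol in electronic energy between the reactant and the product, each at its lowest located minimum at M06-2X/6-311+G(d,p)//B3LYP-D3(BJ)/def2-SVP in the gas phase. The second single point gives a reaction energy that comes to -22.7 kcal/mol in electronic energy between the reactant and the product, each at its lowest located minimum at M06-2X/def2-TZVP//B3LYP-D3(BJ)/def2-SVP in the gas phase.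

Last come the shifts of the barrier, taken in the same order of levels. For the first single point, from B3LYP-D3(BJ)/def2-SVP to M06-2X/6-311+G(d,p)//B3LYP-D3(BJ)/def2-SVP the barrier, counted from the reactant at its lowest located minimum, moves by 1.0 kcal/mol: the two values count as about the same; both barriers are in electronic energy in the gas phase. For the second single point, from B3LYP-D3(BJ)/def2-SVP to M06-2X/def2-TZVP//B3LYP-D3(BJ)/def2-SVP the barrier, counted from the reactant at its lowest located minimum, moves by 0.5 kcal/mol: the two values count as about the same; both barriers are in electronic energy in the gas phase.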